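At the reactant end of the path no bond has started to change, and there is a single molecule, `COC(=O)O[C@@H](C)C(=O)N=[N+]=[N-]`. Written with its labels, the whole step is `COC(=O)O[C@@H:7](C)[C:2](=O)[N:1]=[N+:9]=[N-:6]>>COC(=O)O[C@@H:7](C)[N:1]=[C:2]=O.[N:9]#[N:6]`.

As drawn, from left to right, this step is a Curtius rearrangement.

What is the reactant built from? It is an acyl azide. A methyl carbonate group is joined through its oxygen to C7, and C7 is joined to the carbonyl carbon C2. From C2 the chain runs on to N1, N9 and N6, the three nitrogen atoms of the azide. N9 is drawn with a positive formal charge and N6 with a negative one, and the bonds N1-N9 and N9-N6 are both drawn double.

What sits on the reacting atoms? C7 is a stereocentre with four different neighbours: a hydrogen, a methyl group, the carbonate oxygen and C2. C2 bears its carbonyl oxygen and is bound to C7 and N1. N1 has C2 and N9 as its neighbours, and it carries no other group.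

What comes out at the other end? Two molecules do: the isocyanate `COC(=O)O[C@@H](C)N=C=O` and dinitrogen, `N#N`. Neither is drawn with a formal charge.

Which bonds have to change to get there? One bond forms and two break. C7-N1 forms, C7-C2 breaks and N1-N9 breaks. In this way C7 exchanges C2 for N1 as its partner, while N9 and N6 depart as a molecule of their own. C2-N1 rises to a double bond, and C2 ends with two neighbours, N1 and its oxygen. N9-N6, drawn double in the azide, is drawn triple in dinitrogen.

What stays untouched? On C7 the hydrogen, the methyl group and the carbonate oxygen are in place on both sides of the arrow. The carbonate group itself, with its methoxy end, has no bond among those that change.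

How far along its path, then, does the saddle point of this step lie, and where does that place the step among its like?

How far a bond has come means the share that it has made of its change in Wiberg bond order between the path's two ends; energies are electronic, at B3LYP-D3(BJ)/def2-SVP, in the gas phase, counted from the minimum at the reactant end of the path. 37.2 kcal/mol up to the saddle point, -50.3 kcal/mol from end to end of the path. The saddle point in numbers: C7-N1 2.20 Å (bond order 0.14), C7-C2 1.63 Å (bond order 0.73) and N1-N9 1.78 Å (bond order 0.49). At the saddle point the three forming and breaking bonds have come 34% of their way on the mean; its class, 165 steps computed alike, has a median of 35%, with eight of ten from 33% to 36%: this step lies at the lower edge of that span, within a point of its end. Cut in two at their median reaction energy, -47.7 kcal/mol, these steps stand so: the more downhill half has its saddle points at a median of 35%, the other half at 35%: within a point of each other: in this class the two halves do not part; this step is of the more downhill half. Three classes, computed alike and ordered by their median reaction energies, each with that median and, behind it, the median of how far the bonds have come at its saddle points: this step's own class, 165 steps: -47.7 kcal/mol, 35%; 251 steps of the kind a [2+2] cycloaddition of two ketenes to a 4-alkylidene beta-lactone (the diketene type): -30.8 kcal/mol, 33%; 632 steps of the kind an electrocyclic ring opening of a cyclobutenone to a vinylketene: -1.5 kcal/mol, 59%. In this step's class the bonds have come within 2 points of the class's median in eight of ten or more of the steps: so much to allow for on a next step of the class. B3LYP-D3(BJ)/def2-SVP puts this step's barrier too high: on the same geometries ωB97M-V/def2-TZVP gives 29.7 kcal/mol. For steps of this kind ωB97M-V/def2-TZVP puts the reaction energy about 8 kcal/mol lower than B3LYP-D3(BJ)/def2-SVP does, which would make it about -58 kcal/mol for this step. At ωB97M-V/def2-TZVP the median reaction energy for this step's class would be about -56 kcal/mol in place of -47.7 kcal/mol.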